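Two bonds concern us in `C[C:4](C)=[N+:3](C(F)F)[B-:8](F)(F)[CH2:7][CH:9]=[CH2:6]>>C[C:4](C)([CH2:6][CH:9]=[CH2:7])[N:3](C(F)F)[B:8](F)F`: C6-C4 has to form and C7-B8 has to break. As drawn, from left to right, this step is a transfer of the allyl group from boron to the imine carbon within the adduct of an allylborane with an imine, over a ring of six, giving an aminoborane. Let us read the structure on the board. C4 carries two methyl groups and is drawn doubly bonded to N3, which bears the positive formal charge and a difluoromethyl group. N3 is joined to B8, which bears the negative formal charge, two fluorines and the allyl chain, attached through C7. That chain runs from C7 through C9 to the terminal C6. In the drawing, C6-C9 drops to a single bond, C9-C7 rises to a double bond and N3-C4 drops to a single bond. Going round from C4 through N3, B8, C7 and C9 to C6, we count six atoms.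

So we have questions for the saddle point. How long are the two bonds there? Does charge move on the carbons that meet? Where does this point lie between reactant and product, and how high is the climb?

The calculation locates the saddle point with a single imaginary frequency of 323i cm-1, and the six reacting atoms stand there in a chair. The optimised structure has 2.13 Å for C6-C4 and 1.77 Å for C7-B8 at the transition state. Against these we set a C6-C4 distance of 1.56 Å at the product end of the path and a C7-B8 distance of 1.63 Å at the reactant end of the path.

A word on terms: charges are IAO charges and bond orders are Wiberg bond orders in the IAO basis, at B3LYP-D3(BJ)/def2-SVP. How far has each bond come? C6-C4 stands at 41% of its change in bond order at the transition state, and C7-B8 stands at 28% of its change in bond order. The two forming and breaking bonds have made 35% of their change in bond order on average, with a synchronicity of 0.81 at the transition state. What of the rest of the ring? The saddle point has C9-C7 with a bond order of 1.27 at the transition state, C6-C9 with a bond order of 1.49 and N3-C4 with a bond order of 1.30. B8-N3 is drawn single at both ends, and there we find B8-N3 with a bond order of 0.82.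

Now the charges. We place a charge of 0.29 e on C4 at the reactant end of the path beside a charge of 0.22 e on C4 at the transition state. At the other end of the new bond, we place a charge of -0.34 e on C6 at the reactant end of the path beside a charge of -0.31 e on C6 at the transition state.

Where on the path are we? The saddle point is early, and the path runs in one stage.

We turn to energies, and unless the sentence names something else, read every energy as enthalpy at B3LYP-D3(BJ)/def2-TZVP on geometries from B3LYP-D3(BJ)/def2-SVP in the gas phase and every barrier as measured from the reactant at its lowest located minimum. How high is the climb? The calculation gives a barrier of 7.6 kcal/mol above the reactant at its lowest located minimum, in enthalpy at B3LYP-D3(BJ)/def2-TZVP//B3LYP-D3(BJ)/def2-SVP in the gas phase. And where does the step end? Its end point comes with a reaction energy that comes to -18.3 kcal/mol between the reactant and the product, each at its lowest located minimum, in enthalpy at B3LYP-D3(BJ)/def2-TZVP//B3LYP-D3(BJ)/def2-SVP in the gas phase.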